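The groups at the reacting atoms can be read straight off the drawing: `C1CCC([C:6]([CH:10]=[C:4]=[O:2])=[O:7])C1.[CH:9]#[CH:8]>>C1CCC([c:6]2[cH:10][c:4](=[O:2])[cH:8][cH:9][o:7]2)C1`. The step drawn here, read from left to right, is a [4+2] cycloaddition of an alpha-oxoketene with an alkyne to a 4H-pyran-4-one. The left-hand molecule carries a cyclopentyl ring on the ketone carbon C6, whose carbonyl oxygen is O7. Next to C6 stands C10, which bears one hydrogen, and C10 is joined to the ketene carbon C4, which is double-bonded to O2. The other starting molecule is acetylene: C8 and C9 are joined by a triple bond, with one hydrogen on each. Neither alkyne carbon bears any other group. On the right stands one molecule with a six-membered ring of five carbons and one oxygen. That ring runs O7, C6, C10, C4, C8, C9, with the cyclopentyl ring on C6 and O2 as the ketone oxygen on C4. Two bonds are new: O7-C9 forms, joining the old ketone oxygen to one alkyne carbon, and C4-C8 forms, joining the ketene carbon to the other. No bond is lost outright. O7-C6 drops to a single bond. C10-C4 drops to a single bond. C6-C10 rises to a double bond. C9-C8, a triple bond on the left, is a double bond on the right. Electronic energies in the gas phase are used throughout; both levels are run on one set of geometries, from B3LYP-D3(BJ)/def2-SVP; a reaction energy is the difference between the separate, relaxed molecules of the two sides. This step's reaction energy is -64.3 kcal/mol at B3LYP-D3(BJ)/def2-SVP and -56.8 kcal/mol at B3LYP-D3(BJ)/def2-TZVP; the shift is +7.5 kcal/mol. Over 277 counted steps of this class, the shift has its median at +7.7 kcal/mol; +7.0 kcal/mol to +8.8 kcal/mol holds eight of ten; this step, one of those counted, lies inside that span. On a further step of the class, add 7.7 kcal/mol to its reaction energy at B3LYP-D3(BJ)/def2-SVP to estimate the one at B3LYP-D3(BJ)/def2-TZVP, allowing 1.1 kcal/mol (how far that span reaches from its median); the margin is on the shift between the two levels alone, not on how accurate either level is. For this step the rule yields -64.3 kcal/mol plus 7.7 kcal/mol, that is -56.6 kcal/mol; the calculation at B3LYP-D3(BJ)/def2-TZVP has -56.8 kcal/mol, 0.2 kcal/mol away, inside the margin.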